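Student: When boron and chlorine add across this triple bond, which of the two new bonds gets there first?

Tutor: Let us begin with the drawing, and read it slowly: `Clc1cccc([C:3]#[CH:6])c1.C[B:4](Cl)[Cl:1]>>C[B:4](Cl)/[C:3](c1cccc(Cl)c1)=[CH:6]\[Cl:1]`. The step drawn here, read from left to right, is a haloboration of an alkyne, boron and the halogen adding to one side over four centres. Partner A is `[CH:6]#[C:3]c1cccc(Cl)c1`, which bears C3 and C6, and partner B is `C[B:4](Cl)[Cl:1]`, which bears Cl1 and B4.

Now read off what the structures demand. In partner A, C3 carries the aromatic ring with its ring chlorine, and C6 is the end of the triple bond, carrying one hydrogen. In partner B, B4 carries a methyl group and two chlorines, and one of those chlorines is Cl1. In the product, C3-B4 is a new bond, C6-Cl1 is a new bond, and B4-Cl1 is gone. C3 and C6 are joined by a double bond there, and boron keeps its methyl group and its other chlorine. So Cl1 has to travel from B4 to C6 while B4 attaches to C3.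

That leaves several open questions. Does all of this happen in a single passage, or does an intermediate lie between the two ends? Along the path the bonds change in one stage, and the saddle point has a single imaginary frequency of 262i cm-1.

How long are the three bonds at that saddle point? The optimised structure has C3-B4 at 1.74 Å and C6-Cl1 at 2.42 Å and B4-Cl1 at 1.96 Å at the transition state. For the ends of the path, the calculation has C3-B4 at 1.58 Å and C6-Cl1 at 1.75 Å at the product end of the path, and B4-Cl1 at 1.77 Å at the reactant end of the path.

Lengths of different bonds are awkward to set side by side, and bond orders help here. The bond orders are of Wiberg's kind, in the IAO basis and the charges are IAO charges, at B3LYP-D3(BJ)/def2-SVP. How far has each bond come, then? The bond order of C6-Cl1 at the transition state, 0.25, is smaller than that of C3-B4, 0.60. C3-B4 has made 63% of its change in bond order at the transition state, and C6-Cl1 has made 24% of its change in bond order. That brings us to your question: along the path C6-Cl1 lags behind C3-B4. And the bond that breaks? B4-Cl1 has made 36% of its change in bond order at the transition state, and along the path C6-Cl1 and B4-Cl1 change together.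

Where does this place the saddle point between the two ends? The three forming and breaking bonds have made 41% of their change in bond order on average at the transition state, and the transition state is central.

Which partner gives electrons on the way there? Partner A has given up 0.27 e of charge at the transition state, and partner B has taken up 0.27 e of charge at the transition state.

Now we can turn to energies. What follows is electronic energy at M06-2X/def2-TZVP on geometries from B3LYP-D3(BJ)/def2-SVP in the gas phase, with each barrier counted from the complex of the two partners, wherever nothing else is named. What does it cost to bend each partner into its shape at the saddle point? In the calculation, the electronic distortion energy of partner A at B3LYP-D3(BJ)/def2-SVP in the gas phase, 16.3 kcal/mol, is smaller than that of partner B, 28.0 kcal/mol. Opposite those costs stands an electronic interaction energy of -27.1 kcal/mol between the two distorted partners at the transition state at B3LYP-D3(BJ)/def2-SVP in the gas phase.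

How high is the climb, then? The computed answer is a barrier that comes to 27.5 kcal/mol in electronic energy above the complex of the two partners at M06-2X/def2-TZVP//B3LYP-D3(BJ)/def2-SVP in the gas phase.

And where does the step end? It closes with a reaction energy that comes to -6.4 kcal/mol in electronic energy between the minima at the two ends of the path at M06-2X/def2-TZVP//B3LYP-D3(BJ)/def2-SVP in the gas phase.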